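Start with the atoms. One molecule is `O=[C:5]=[C:4](F)F`. Its C5 carries the oxygen through a double bond and is double-bonded to C4 as well. C4 carries two fluorines. The other molecule is `CC[C:2]#[C:8]Cl`. Its C2 carries an ethyl group, its C8 carries a chlorine, and a triple bond joins C2 to C8. Those are the four reacting carbons, and each one has its group in place.

Now I write the whole change down: `O=[C:5]=[C:4](F)F.CC[C:2]#[C:8]Cl>>CC[C:2]1=[C:8](Cl)[C:4](F)(F)[C:5]1=O`. The step drawn here, read from left to right, is a [2+2] cycloaddition of a ketene with an alkyne to a cyclobutenone.

I check the bonds against the drawing. C4-C8 forms. C5-C2 forms. That makes two new bonds. C4-C5 drops to a single bond. C2-C8 is drawn triple on the left and double on the right. The ring in the drawn product has four carbons: C2, C8, C4 and C5. The oxygen stays on C5, which is now a ring carbonyl carbon. The two fluorines stay on C4. The ethyl group and the chlorine stay on the two ends of the ring double bond.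

Now the energy. The saddle point and the minima on both sides were optimised at B3LYP-D3(BJ)/def2-SVP. Every other level here is a single point on those geometries. What does each of those levels do to the barrier? Which way does each shift go, and how large is it? And how high is the barrier at each level? I fix the convention now. The level is B3LYP-D3(BJ)/def2-SVP in the gas phase, the energies are given in electronic energy and a barrier is counted from the separated molecules, unless something else is named.

I take the shifts one functional after another, and within a functional one basis set after another. I begin with one single point: from B3LYP-D3(BJ)/def2-SVP to M06-2X/6-31G(d)//B3LYP-D3(BJ)/def2-SVP the barrier, counted from the separated molecules, rises by 2.7 kcal/mol; both barriers are in electronic energy in the gas phase. Next comes the same functional with another basis set: from B3LYP-D3(BJ)/def2-SVP to M06-2X/6-311+G(d,p)//B3LYP-D3(BJ)/def2-SVP the barrier, counted from the separated molecules, rises by 3.3 kcal/mol; both barriers are in electronic energy in the gas phase. Then I turn to the third functional: from B3LYP-D3(BJ)/def2-SVP to PBE0-D3(BJ)/def2-TZVP//B3LYP-D3(BJ)/def2-SVP the barrier, counted from the separated molecules, moves by 0.4 kcal/mol: the two values count as about the same; both barriers are in electronic energy in the gas phase.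

Now the barriers themselves, in the same order. The geometry's own level gives a 2.8 kcal/mol barrier in electronic energy above the separated molecules at B3LYP-D3(BJ)/def2-SVP in the gas phase. The opening single point gives a 5.5 kcal/mol barrier in electronic energy above the separated molecules at M06-2X/6-31G(d)//B3LYP-D3(BJ)/def2-SVP in the gas phase. The second single point brings a 6.1 kcal/mol barrier in electronic energy above the separated molecules at M06-2X/6-311+G(d,p)//B3LYP-D3(BJ)/def2-SVP in the gas phase. The third yields a 2.4 kcal/mol barrier in electronic energy above the separated molecules at PBE0-D3(BJ)/def2-TZVP//B3LYP-D3(BJ)/def2-SVP in the gas phase.

That leaves the two ends of the step, the open molecules on the left and the closed ring on the right. What separates them? I keep the same order of levels. I begin with a reaction energy of -80.0 kcal/mol in electronic energy between the separate, relaxed molecules of the two sides at B3LYP-D3(BJ)/def2-SVP in the gas phase. The next entry is a reaction energy of -82.6 kcal/mol in electronic energy between the separate, relaxed molecules of the two sides at M06-2X/6-31G(d)//B3LYP-D3(BJ)/def2-SVP in the gas phase. Then comes a reaction energy of -79.2 kcal/mol in electronic energy between the separate, relaxed molecules of the two sides at M06-2X/6-311+G(d,p)//B3LYP-D3(BJ)/def2-SVP in the gas phase. I close with a reaction energy of -84.7 kcal/mol in electronic energy between the separate, relaxed molecules of the two sides at PBE0-D3(BJ)/def2-TZVP//B3LYP-D3(BJ)/def2-SVP in the gas phase.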